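The question is which bonds change in this step and how its barrier stands among the steps of its class. The groups at the reacting atoms can be read from the reaction as drawn, `C[O:6][C:2](N)(C(N)N)[NH:9][CH2:1]C>>C[O:6][CH2:1]C.[H]/[N:9]=[C:2](\N)C(N)N`. What is called its class here: steps of two public data sets, computed anew, whose bonds form, break and change in order between the same elements and in the same pattern as this one's.

The reactant `C[CH2:1][NH:9][C:2](N)([O:6]C)C(N)N` is one open-chain, formally neutral molecule with four different groups on the saturated carbon C2. That carbon bears the methoxy group through O6, a primary amino group, a diaminomethyl group and the secondary amine nitrogen N9. The carbon of the diaminomethyl group carries two amino groups and one hydrogen, and none of its bonds are among those that change. N9 carries one hydrogen and is bonded to C2 and C1. C1 is the methylene carbon of an ethyl group, and it bears two hydrogens and a methyl group. O6 is bonded to C2 and to the methyl carbon of the methoxy group.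

The step takes the ethyl group from N9 to O6 and separates O6 from C2. C1-O6 forms. N9-C1 breaks, and C2-O6 breaks. C2-N9 rises to a double bond. One bond thus forms and two break, and one molecule becomes two. At the saddle point the reacting atoms form a ring of four atoms, running C1, N9, C2, O6. The products are the ether `C[CH2:1][O:6]C`, where O6 now bears C1 in place of C2, and the amidine `[H]/[N:9]=[C:2](\N)C(N)N`, where C2 now bears N9 through a double bond and N9 bears its one hydrogen.

Gas phase, electronic energies, barriers from the minimum at the reactant end of the path; the geometries come from B3LYP-D3(BJ)/def2-SVP. From M06-2X/def2-TZVP to ωB97M-V/def2-TZVP this step's barrier goes from 88.1 kcal/mol to 84.2 kcal/mol: by -3.9 kcal/mol. In its class, 143 steps computed alike, the same change comes to -3.2 kcal/mol in the median and to between -3.8 kcal/mol and -2.0 kcal/mol in eight of ten: this step lies under the lower end of that span. For a next step of this class computed alike: add the class's median to the barrier at M06-2X/def2-TZVP and allow for 1.2 kcal/mol: in eight of ten or more of these steps the sum lay that near the barrier at ωB97M-V/def2-TZVP. For this step the sum is 84.9 kcal/mol and the barrier at ωB97M-V/def2-TZVP 84.2 kcal/mol: 0.7 kcal/mol apart, within the allowance; that allowance is the span's longer side: a step can lie beyond the nearer end of the span and within the allowance; without the median added the miss is 3.9 kcal/mol; this step is one of the 143 steps counted.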